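Notes to self on this one rearrangement: `CN(C)[C:1]([O:3][C@@H:2](C#N)[CH:8]=[CH2:9])=[CH2:4]>>CN(C)[C:1](=[O:3])[CH2:4][CH2:9]/[CH:8]=[CH:2]/C#N`. Groups on the reacting atoms come straight off the drawing. C1 carries the dimethylamino group, is bonded to O3 and is double-bonded to the methylene carbon C4. C2, on the other side of O3, is a stereocentre carrying a cyano group, one hydrogen and C8. C8 has one hydrogen and is double-bonded to the methylene carbon C9. The reactant is an open-chain ether, with O3 linking a two-carbon alkene unit, C1 and C4, to a three-carbon unit, C2, C8 and C9, that has its own double bond. The atoms that react run as a chain of six: C4, C1, O3, C2, C8, C9. Its two ends, C4 and C9, are the methylene carbons. In this single step C4-C9 forms, joining those ends, and O3-C2 breaks, cutting the ether link. C1-O3 rises to a double bond and C4-C1 drops to a single bond. On the other side, C2-C8 rises to a double bond and C8-C9 drops to a single bond. What comes out is an open-chain dimethylamide whose new carbon-carbon link joins two methylene carbons, with the cyano group now on an (E) double bond. As drawn, this reaction is a Claisen-type [3,3]-sigmatropic rearrangement of an allyl vinyl or allyl aryl ether, sulfide or amine; a card (a summary in numbers, counted over reactions of one class) of that class is counted over 41 such reactions that we have computed ourselves; without exception they start from an allyl vinyl ether with a group on its oxygen-bearing allyl carbon and a methoxy or dimethylamino group on its oxygen-bearing vinyl carbon; of each the card counts the path that passes through a chair-shaped saddle point and forms the new stereogenic double bond in the (E) form. The setting: electronic energy, ωB97M-V/def2-TZVP//B3LYP-D3(BJ)/def2-SVP, the gas phase; a barrier is measured from the minimum at the reactant end of the path. From 18.9 kcal/mol to 23.7 kcal/mol run the middle eight tenths of the card's barriers; the median of all is 20.5 kcal/mol. Estimating each member by the median of all the others gives a mean absolute error of 1.6 kcal/mol, and 68% of the members come out within two kcal/mol. This reaction's own estimate, made without it, is 20.5 kcal/mol. Computed for this reaction itself, the barrier is 21.6 kcal/mol. That lies inside the span of the card's middle eight tenths. The estimate stands 1.1 kcal/mol too low, which is smaller than the 1.6 kcal/mol that the card errs by on the mean. At the saddle point, C4-C9 measures 2.41 Å to 2.64 Å in eight of ten of the card's reactions, 2.53 Å by the card's estimate and 2.50 Å in the calculation; O3-C2 measures 1.83 Å to 1.89 Å in eight of ten of the card's reactions, 1.87 Å by the card's estimate and 1.84 Å in the calculation.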